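`COC(C[N+:8]([B-:6](F)(F)[CH2:2][CH:3]=[CH2:9])=[CH2:7])OC`

The ring of atoms in which the bonds change consists of B6, C2, C3, C9, C7 and N8, six atoms in a chair at the saddle point of the step `COC(C[N+:8]([B-:6](F)(F)[CH2:2][CH:3]=[CH2:9])=[CH2:7])OC>>COC(C[N:8]([B:6](F)F)[CH2:7][CH2:9][CH:3]=[CH2:2])OC`. The step drawn here, read from left to right, is a transfer of the allyl group from boron to the imine carbon within the adduct of an allylborane with an imine, over a ring of six, giving an aminoborane. The reactant is a single molecule with a formal negative charge on B6 and a formal positive charge on N8, and these two atoms are joined by a bond. Boron carries two fluorine atoms and the allyl group, attached through its methylene carbon C2; C3 is the central carbon of that group, and C9 is its terminal methylene, double-bonded to C3. N8 carries a dimethoxyethyl group, whose methylene is attached to nitrogen and whose other carbon bears two methoxy groups, and N8 is double-bonded to the methylene carbon C7. In the step, C9-C7 forms and C2-B6 breaks. In the same step, C9-C3 drops to a single bond, C3-C2 rises to a double bond, and N8-C7 drops to a single bond. In the product, `[CH2:2]=[CH:3][CH2:9][CH2:7][N:8](CC(OC)OC)[B:6](F)F`, the formal charges are gone: B6 bears two fluorine atoms and N8, N8 bears the dimethoxyethyl group and a butenyl chain through C7, and C2 is now a terminal methylene, double-bonded to C3. The class here is one where one molecule passes through the saddle point; the barriers stand above the reactant at its lowest located minimum, and B3LYP-D3(BJ)/def2-SVP supplied energies, geometries and harmonic frequencies, for an ideal gas at 298.15 K and 1 atm. A free energy of activation holds more than the electronic barrier: the changes in zero-point energy and thermal enthalpy, and the entropy change times minus the temperature. This step has an electronic barrier of 5.6 kcal/mol; in free energy it stands at 7.5 kcal/mol: a correction of +1.9 kcal/mol. 192 of this class's steps give a median correction of +1.6 kcal/mol; their middle four fifths span +1.0 kcal/mol to +2.4 kcal/mol; the step told here lies inside that range. The class's lesson for a further step: electronic barrier plus 1.6 kcal/mol for the barrier in free energy; a margin of 0.8 kcal/mol covered at least four in five counted steps. This step's own sum, 7.2 kcal/mol, misses the computed 7.5 kcal/mol by 0.3 kcal/mol: inside the margin.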